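`[cH:1]1[cH:8][n:11][n:4][cH:7][n:10]1.CC(C)[C:3](C)=[CH2:9]>>CC(C)[C@:3]1(C)[C@H:8]2[CH:1]=[N:10][C@H:7]([N:4]=[N:11]2)[CH2:9]1`

`[cH:1]1[cH:8][n:11][n:4][cH:7][n:10]1.C[C:3](C)=[CH2:9]>>C[C:3]1(C)[C@H:8]2[CH:1]=[N:10][C@H:7]([N:4]=[N:11]2)[CH2:9]1`

Read from left to right, both reactions drawn here are of one class: each is a Diels-Alder reaction of an azine with an alkene or allene.

The single change between the two structures is one group on C3 of the alkene: an isopropyl group in the isopropyl member, a methyl group in the methyl member. The azine is the same in both, a triazine: a six-membered ring of three carbon and three nitrogen atoms. Around that ring, C8 and C7 stand opposite each other, with C8 bonded to N11 and C7 bonded to N4. Each alkene has a methylene end, C9, doubly bonded to C3, and C3 carries a methyl group in both members besides the group that varies. In both reactions two bonds form, C8-C3 and C7-C9, and none breaks. C3-C9 drops to a single bond. Within the azine ring, N11-N4 and C1-N10 each rise to a double bond, while C8-N11, N4-C7, C1-C8 and C7-N10 drop to single bonds. The changed group sits directly on C3, an atom that gains a bond to C8. Each product is a bicycle with C8 and C7 as bridgeheads, joined by three bridges: N11-N4, C1-N10 and C3-C9.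

Gaps of 1.0 kcal/mol or less are left uncalled; the zero of both barriers is the separated molecules; one set of geometries, from B3LYP-D3(BJ)/def2-SVP, serves both kinds of energy, and the harmonic frequencies come from there too; the barriers are told at B3LYP-D3(BJ)/def2-SVP, in the gas phase, all of them; a zero-point-corrected energy holds the electronic energy and the zero-point energy of the harmonic vibrations.

In electronic energy, the isopropyl member has a barrier of 17.9 kcal/mol and the methyl member one of 16.8 kcal/mol: the two lie 1.1 kcal/mol apart, and the methyl member has the lower barrier.

In the zero-point-corrected energy the barrier is 19.8 kcal/mol for the isopropyl member and 18.6 kcal/mol for the methyl member; the gap is 1.2 kcal/mol, and the lower barrier is the methyl member's.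

From electronic energy to the zero-point-corrected energy the isopropyl member's barrier moves by +1.9 kcal/mol and the methyl member's by +1.8 kcal/mol; the methyl member's barrier less the isopropyl member's makes a gap of -1.1 kcal/mol before the change and of -1.2 kcal/mol after, a move of 0.1 kcal/mol.

Taking the counted pairs of the class together, 406 pairs of 314 reactions, 1.7 kcal/mol is the median size of a barrier's move and 0.2 kcal/mol that of a gap's; eight of ten gaps move by 0.4 kcal/mol or less; 254 of the pairs have a gap that is called in electronic energy: in the zero-point-corrected energy the order is kept in 242 of these, turned round in none and too close to call in 12; this pair is one of those counted.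

Turning to a further pair of the class, the gap in the zero-point-corrected energy is estimated as the gap in electronic energy, plus or minus 0.4 kcal/mol in eight cases of ten; against a gap's 0.2 kcal/mol, a barrier's own median move is 1.7 kcal/mol: twice as much or more; these numbers are on the change of the kind of energy alone, not on how true the harmonic treatment is.

The gap of this pair moves by 0.1 kcal/mol, which lies within the 0.4 kcal/mol of eight in ten; and the order stands: the lower barrier is the methyl member's in electronic energy and in the zero-point-corrected energy.

How often such an estimate holds was counted on some computed cases of the class; for further cases it may hold less often.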